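`CC(C)[C:1](=[O:7])/[CH:2]=[CH:8]\[O:4][Si:6](C)(C)C`

The one bond to make is O7-Si6 and the one bond to break is O4-Si6, and the labels stand in the reaction as drawn: `CC(C)[C:1](=[O:7])/[CH:2]=[CH:8]\[O:4][Si:6](C)(C)C>>CC(C)/[C:1]([O:7][Si:6](C)(C)C)=[CH:2]/[CH:8]=[O:4]`. As drawn, from left to right, this step is a 1,5-shift of a silyl group between the two oxygens of a silyl enol ether of a 1,3-dicarbonyl compound.

The reactant, `CC(C)[C:1](=[O:7])/[CH:2]=[CH:8]\[O:4][Si:6](C)(C)C`, is an open chain of three carbons with an oxygen at each end. C1 is a ketone carbon: it carries the double bond to O7, an isopropyl group and a single bond to C2. C2 and C8 each carry one hydrogen and are joined by a double bond. As drawn, that double bond is cis, with C1 and O4 on the same side. C8 holds O4 by a single bond, and O4 holds the trimethylsilyl group through Si6. Si6 has four single bonds: three to methyl carbons and one to O4. O7 starts out with no bond to silicon.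

Shifting the silyl group from O4 to O7 rearranges the bonds along the chain. O7-Si6 forms and O4-Si6 breaks. O7-C1 drops to a single bond. C1-C2 rises to a double bond. C2-C8 drops to a single bond. C8-O4 rises to a double bond. The methyl groups on Si6, the isopropyl group on C1 and the hydrogens on C2 and C8 stay where they are.

The product, `CC(C)/[C:1](=[CH:2]/[CH:8]=[O:4])[O:7][Si:6](C)(C)C`, has an aldehyde at C8, with O4 now free of silicon, and a silyl enol ether at C1, which bears the isopropyl group and O7 with its trimethylsilyl group. Across the new double bond as drawn, O7 and C8 are cis.

The geometries come from B3LYP-D3(BJ)/def2-SVP; the barriers, electronic energies in the gas phase, count from the reactant at its lowest located minimum. This step's barrier reads 11.7 kcal/mol at B3LYP/def2-SVP and 10.7 kcal/mol at B3LYP-D3(BJ)/def2-SVP, a move by -1.0 kcal/mol. Eight of ten of the 49 steps of its class computed alike show a move between -0.8 kcal/mol and +0.5 kcal/mol, with a median of -0.3 kcal/mol: this step lies under the lower end of that span. The class's median move, -0.3 kcal/mol, is small: what counts on a next step of this class computed alike is the allowance: the barrier at B3LYP/def2-SVP with the median added came within 0.8 kcal/mol of the barrier at B3LYP-D3(BJ)/def2-SVP in eight of ten or more of these steps. Held against this step: the sum, 11.4 kcal/mol, lies 0.7 kcal/mol from the barrier at B3LYP-D3(BJ)/def2-SVP, 10.7 kcal/mol: inside the allowance.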